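The question is which bonds change, and between which labelled atoms, in the step `COc1cccc([C:3](=O)[O:4]/[CH:7]=[N:6]/C)c1>>COc1cccc([C:3](=O)[N:6](C)[CH:7]=[O:4])c1`. C3 is a carbonyl carbon: besides its doubly bonded oxygen, it bears a benzene ring with a methoxy group meta to C3, and it bears the singly bonded O4. O4 joins C3 to C7. C7 bears one hydrogen and a double bond to N6, and N6 carries a methyl group. As drawn, from left to right, this step is a Mumm rearrangement. The reacting atoms form an open chain in the reactant, in the sequence C3, O4, C7, N6, with O4 and C7 standing between C3 and N6. N6-C3 forms and O4-C3 breaks. C7-O4 rises to a double bond, and C7-N6 drops to a single bond. In the product, `COc1cccc([C:3](=O)[N:6](C)[CH:7]=[O:4])c1`, C3 is bonded to N6 in place of O4, N6 bears two carbonyl carbons and the methyl group, and C7 is a formyl carbon whose oxygen is O4. One level throughout, B3LYP-D3(BJ)/def2-SVP, gas phase, geometries and harmonic frequencies included; in this class one molecule passes through the saddle point; each barrier is taken from the reactant at its lowest located minimum. Zero-point energy is what a molecule's vibrations keep at absolute zero; a barrier takes in its change from starting point to saddle point. For this step the calculation gives 23.4 kcal/mol in electronic energy and 22.6 kcal/mol with zero-point energy: its correction is -0.8 kcal/mol. Over 155 counted steps of the class: a median correction of -0.8 kcal/mol, -1.1 kcal/mol to -0.6 kcal/mol for four in five; this step's correction lies inside that range. The class's lesson for a further step: electronic barrier less 0.8 kcal/mol for the barrier with zero-point energy; a margin of 0.3 kcal/mol covered at least four in five counted steps. On this step the rule predicts 22.6 kcal/mol, the calculation finds 22.6 kcal/mol, 0.0 kcal/mol away, inside the margin.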